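The bonds to be made and broken are read from the reaction as drawn, `C/[N:5]=[C:1](\c1ccc(-c2cccc(Cl)c2)cc1)[N:7]=[N+:3]=[N-:2]>>C[n:5]1[c:1](-c2ccc(-c3cccc(Cl)c3)cc2)[n:7][n:3][n:2]1`. The step drawn here, read from left to right, is an azide-tetrazole ring closure. One new bond has to be made, N5-N2, and no bond is drawn as breaking outright. The reactant `C/[N:5]=[C:1](/[N:7]=[N+:3]=[N-:2])c1ccc(-c2cccc(Cl)c2)cc1` is an imidoyl azide: C1 carries a double bond to N5 and a single bond to N7 of the azide chain. N5 bears a methyl group. Along the chain, N7 is double-bonded to N3, which carries a formal positive charge, and N3 is double-bonded to the terminal N2, which carries a formal negative charge. The third substituent on C1 is a phenyl ring; para to C1 this ring bears a second phenyl ring, which has a chlorine atom meta to the bond between the two rings. N5 and N2 are linked through C1, N7 and N3, so a bond between them closes a five-membered ring. The product `C[n:5]1[n:2][n:3][n:7][c:1]1-c1ccc(-c2cccc(Cl)c2)cc1` is a tetrazole: its new ring holds four nitrogen atoms and C1, the formal charges of the azide are gone, and N5 now bears the methyl group, C1 and N2. In a drawing of that ring with localised bonds, N5-C1 and N7-N3 drop to single bonds and C1-N7 rises to a double bond. N3-N2, drawn double in the azide, is now a ring bond. Gas phase, electronic energies, barriers from the reactant at its lowest located minimum; the geometries come from B3LYP-D3(BJ)/def2-SVP. This step's barrier reads 16.7 kcal/mol at M06-2X/def2-TZVP and 13.8 kcal/mol at ωB97M-V/def2-TZVP, a move by -2.9 kcal/mol. Eight of ten of the 430 steps of its class computed alike show a move between -3.6 kcal/mol and -2.9 kcal/mol, with a median of -3.4 kcal/mol: this step lies at the upper edge of that span. Add the class's median to a barrier at M06-2X/def2-TZVP: in eight of ten or more of these steps the sum lay within 0.5 kcal/mol of the barrier at ωB97M-V/def2-TZVP; on a next step of the class allow for as much. Left as they are, this step's two barriers are 2.9 kcal/mol apart; with the median added the sum reads 13.3 kcal/mol and misses by 0.5 kcal/mol: within the allowance. This step belongs to the 430 steps counted.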